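Groups at the reacting atoms to start: in `Br[c:5]1nc[cH:3][n:1][n:8]1.Clc1ccccc1C[C:6]#[CH:9]>>Clc1ccccc1C[c:6]1[cH:3]cn[c:5](Br)[cH:9]1.[N:1]#[N:8]`, the ring of the left-hand molecule has bromine on C5 and hydrogen on C3, and the alkyne has hydrogen on C9 and a methylene group on C6. The step drawn here, read from left to right, is a Diels-Alder reaction of a triazine or pyridazine with an alkyne in which dinitrogen leaves in the same kinetic step. From the saddle point the path followed at this level leads down to the aromatic ring and dinitrogen and passes the bicyclic adduct's geometry without stopping at a minimum.

Left side, molecule by molecule. `Br[c:5]1nc[cH:3][n:1][n:8]1` is a triazine, a six-membered ring of three nitrogens and three carbons. Going round: C5, an unlabelled nitrogen, an unlabelled carbon with its hydrogen, C3, N1, N8, and back to C5. N1 and N8 are neighbours, and C5 has nitrogen on both sides. `[CH:9]#[C:6]Cc1ccccc1Cl` is a terminal alkyne: C9 is the end carbon of the triple bond, C6 the inner one. Its methylene group links to a benzene ring, and chlorine sits on the ring carbon ortho to that link.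

Right side: `Clc1ccccc1C[c:6]1[cH:3]cn[c:5](Br)[cH:9]1` is a pyridine, a six-membered ring with one nitrogen, and `[N:1]#[N:8]` is dinitrogen. C5-C9 forms, and C3-C6 forms as well. C5-N8 breaks, and N1-C3 breaks. N1 and N8 make up the dinitrogen molecule, joined by a triple bond. C6 and C9 are ring atoms of the pyridine, and C6-C9 is a ring bond there. In that ring C5 stands next to the nitrogen and C6 stands para to it.

Both levels are run on one set of geometries, from B3LYP-D3(BJ)/def2-SVP; the comparison is of electronic energies in the gas phase; reaction energies are differences between the separate, relaxed molecules of the two sides. This step's reaction energy reads -98.3 kcal/mol at B3LYP/def2-SVP and -103.3 kcal/mol at B3LYP-D3(BJ)/def2-SVP, a shift of -5.0 kcal/mol. Over 156 counted steps of this class, shifts run from -5.6 kcal/mol to -2.8 kcal/mol in eight cases of ten, with a median of -3.9 kcal/mol; this step, one of those counted, lies inside that span. With a further step of this class in hand, take 3.9 kcal/mol off the value at B3LYP/def2-SVP, and the result estimates that step's reaction energy at B3LYP-D3(BJ)/def2-SVP, allowing 1.7 kcal/mol, as far as that span reaches from the median; the margin is on the shift between the two levels alone, not on how accurate either level is. Applied to this step, the rule turns -98.3 kcal/mol into -102.2 kcal/mol (less 3.9 kcal/mol); the calculation at B3LYP-D3(BJ)/def2-SVP has -103.3 kcal/mol; the two values lie 1.1 kcal/mol apart, inside the margin.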